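For the step `c1cc([N+:6](=[CH2:9])[CH-:1]/[CH:4]=[CH:10]\[CH3:3])co1>>c1cc([N:6]([CH3:9])/[CH:1]=[CH:4]\[CH:10]=[CH2:3])co1`, which bonds change, what does the transition state look like, and how high is the barrier?

On the left, N6 carries a furan ring, the methylene group C9 joined to it by a double bond, and C1. N6 has a formal positive charge and C1 a formal negative charge. C1 is bonded to C4, C4 is double-bonded to C10, and C10 bears the methyl group C3, which holds H3. The furan ring is drawn alike on both sides.

H3 has to leave C3 and arrive on C9: H3-C9 forms and H3-C3 breaks. In the chain between those two carbons, C3-C10 and C4-C1 gain double-bond character, while C10-C4 and N6-C9 drop to a single bond. On the right, the formal charges are gone, and C9 is a methyl group on a neutral nitrogen.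

As drawn, from left to right, this step is a [1,6] shift of hydrogen from a methyl group, cis to the dipole on the far carbon of the vinyl group, to the methylene end of a vinyl azomethine ylide, giving an N-methyl-1-aminodiene.

How long are the two bonds to H3 at the saddle point, how far has each come, and what charge does H3 carry on its way across?

The optimised structure has 1.58 Å for H3-C9 and 1.25 Å for H3-C3 at the transition state. For scale, the two ends of the path have H3-C3 at 1.12 Å at the reactant end of the path and H3-C9 at 1.10 Å at the product end of the path.

By bond order is meant the Wiberg bond order in the IAO basis, by charge the IAO charge, at B3LYP-D3(BJ)/def2-SVP. In these terms, the saddle point has H3-C9 with a bond order of 0.31 at the transition state and H3-C3 with a bond order of 0.63. In the chain, the calculation has C3-C10 with a bond order of 1.26 and C4-C1 with a bond order of 1.40. For the other two bonds of the chain, the figures are C10-C4 with a bond order of 1.50 and N6-C9 with a bond order of 1.22.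

How far along are the two bonds to H3? H3-C9 has covered 28% of the way to its product bond order, and H3-C3 has covered 29% of the way to its product bond order. At the transition state, H3-C3 and H3-C9 are about equally far along. The transition state is early, and the path has a single stage.

As for the moving hydrogen, the calculation has 0.13 e on H3 at the reactant end of the path and 0.13 e on H3 at the transition state.

What remains is the energy. What follows is free energy (low modes after Grimme, 1 M) at ωB97M-V/def2-TZVP on geometries from B3LYP-D3(BJ)/def2-SVP in the gas phase, with each barrier counted from the minimum at the reactant end of the path, wherever nothing else is named. In the calculation, with the saddle point and the minima on both sides kept as optimised at B3LYP-D3(BJ)/def2-SVP, the barrier in free energy (low modes after Grimme, 1 M) above the minimum at the reactant end of the path in the gas phase comes to 1.4 kcal/mol at B3LYP-D3(BJ)/def2-SVP, 2.0 kcal/mol at B3LYP/6-31G(d), 2.8 kcal/mol at B3LYP-D3(BJ)/def2-TZVP, 3.2 kcal/mol at ωB97X-D/def2-TZVP and 3.7 kcal/mol at ωB97M-V/def2-TZVP.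

Does the medium move the barrier? Going from the gas phase to the SMD (solvation model based on density) continuum model of acetonitrile at B3LYP-D3(BJ)/def2-SVP, in electronic energy, moves the barrier, counted from the reactant at its lowest located minimum, by 0.1 kcal/mol: the two values count as about the same.

Where does the step end? The calculation gives a reaction energy of -29.1 kcal/mol in free energy (low modes after Grimme, 1 M) between the minima at the two ends of the path at ωB97M-V/def2-TZVP//B3LYP-D3(BJ)/def2-SVP in the gas phase.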